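How does this reaction run, and what does it cost: `[H]/N=[C:9](/[C:2](C)=[C:5](C)C)[NH:6]C>>C[C:2]([C:5](C)(C)[NH:6]C)=[C:9]=N`?

Let us take it slowly and begin with the drawing. The reactant is `[H]/N=[C:9](\[NH:6]C)[C:2](C)=[C:5](C)C`. Its carbon C9 carries three partners: a nitrogen that has one hydrogen and a double bond to C9, the nitrogen N6, and the carbon C2. N6 bears one hydrogen and one methyl group. C2 bears one methyl group and is joined by a double bond to C5, and C5 bears two methyl groups.

Now look at the other side, `C[NH:6][C:5](C)(C)[C:2](C)=[C:9]=N`. There N6, still with its methyl group and its hydrogen, sits on C5, so C5 has become a carbon with four single bonds. C2 keeps its methyl group. C9 now stands between C2 and the nitrogen, with a double bond on each side.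

Comparing the two sides tells you what must happen. The bond N6-C5 forms and the bond N6-C9 breaks. C2-C5 drops to a single bond, and C9-C2 rises to a double bond. No hydrogen changes its partner. So the methylamino group travels from one end of the chain C9, C2, C5 to the other. At the transition state the reacting atoms form a ring of four atoms.

Before any number comes in, ask what the structures alone would lead a forecaster to expect. The step should be a hard one. The forecaster reasoned that the conjugated reactant was well stabilised and that the cumulated product would lie strongly uphill of it. It reasoned that a shift of this kind across an allyl unit would be electronically disfavoured. It argued that the nitrogen lone pair was tied up in conjugation and could not help. It expected the new bond at the tertiary carbon C5 to be weaker than the old one at C9. All of these should push the barrier up.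

The forecaster reasoned that so uphill a step would have a late transition state resembling the product. It reasoned that N6-C9 would have to stretch substantially before C5 could accept the nitrogen. It pictured the migrating group detaching and then settling on its new partner. The path should then run in two stages through a single transition state.

Now let us walk the path from the reactant end. Energies are given in electronic energy at B3LYP-D3(BJ)/def2-SVP in the gas phase, unless something else is named, and a barrier is counted from the minimum at the reactant end of the path. Bond orders are Wiberg bond orders in the IAO basis.

Two things deserve your eye all the way along: the distance from N6 to C5 and the bond from N6 to C9. Start with where N6 stands relative to its two carbons. At 1% of the stretch of the path in which the bonds change the electronic energy at B3LYP-D3(BJ)/def2-SVP in the gas phase is 21.6 kcal/mol above the minimum at the reactant end of the path, with N6-C5 at 2.69 Å (bond order 0.02), N6-C9 at 1.43 Å (1.04).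

Now keep watching the same two bonds and move on to the middle of the stretch. At 50% of that stretch the energy is 57.2 kcal/mol, with N6-C5 at 2.00 Å (bond order 0.41), N6-C9 at 1.51 Å (0.89). The point at 50% of that stretch is not the path's end: its energy stands 36.8 kcal/mol above the minimum at the product end of the path. The calculation gives a 20.4 kcal/mol reaction energy in electronic energy between the minima at the two ends of the path at B3LYP-D3(BJ)/def2-SVP in the gas phase.

How high is the top of the path? The step faces a barrier in electronic energy above the minimum at the reactant end of the path at B3LYP-D3(BJ)/def2-SVP in the gas phase that comes to 57.9 kcal/mol. Right beside it stands a barrier in electronic energy above the minimum at the reactant end of the path at ωB97M-V/def2-TZVP//B3LYP-D3(BJ)/def2-SVP in the gas phase that comes to 58.5 kcal/mol. For the height itself, the blind forecast of 58.0 kcal/mol for the barrier in electronic energy above the minimum at the reactant end of the path at B3LYP-D3(BJ)/def2-SVP in the gas phase lies 0.1 kcal/mol over the calculated value and counts as a hit.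

Where does the transition state lie? The transition state comes at 53% of the stretch of the path in which the bonds change. The blind forecast that the transition state would be late does not hold: judged by how far the bond changes have come, the transition state is early.

Do the bonds change together or one after the other? N6-C5 is half changed at 52% of the stretch of the path in which the bonds change, and N6-C9 is half changed at 76% of that stretch. N6-C5 is further along than N6-C9 at the transition state. Turning to the sequence, the blind forecast that N6-C9 would change before N6-C5 along the path does not hold: along the path N6-C9 lags behind N6-C5. The forecast that the path would run in two stages does not hold: along the path the bonds change in one stage.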